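Here is the step as drawn: `O=c1o[cH:1][cH:3][cH:4][cH:5]1.COC[CH:8]=[CH2:9]>>COC[C@@H:8]1[C@H:5]2C(=O)O[C@H:1]([CH:3]=[CH:4]2)[CH2:9]1`. Start with the atoms that react. C1 is bonded to the ring oxygen, and C5 sits next to the ring carbonyl carbon. On the alkene, C8 bears the methoxymethyl group and C9 is a bare methylene end. The bonds C5-C8 and C1-C9 form in the same step. C8-C9 drops to a single bond, as do C5-C4 and C3-C1, while C3-C4 rises to a double bond.

As drawn, from left to right, this step is a Diels-Alder reaction of a 2-pyrone with an alkene.

The forecaster reasoned that the pyrone ring had some delocalization through its oxygen and carbonyl. The ring would forfeit that delocalization in this step. The forecaster judged the alkene essentially unactivated. It expected a raised barrier on those two counts. The forecaster thought the lost delocalization should also trim the energy released. The two new sigma bonds would have to pay for that loss as well as for the two pi bonds consumed.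

How high is the climb? For all that comes, unless the sentence names something else, read every energy as electronic energy at ωB97M-V/def2-TZVP on geometries from B3LYP-D3(BJ)/def2-SVP in the gas phase and every barrier as measured from the separated molecules. The calculation finds a 19.3 kcal/mol barrier in electronic energy above the separated molecules at ωB97M-V/def2-TZVP//B3LYP-D3(BJ)/def2-SVP in the gas phase. The blind forecast of 27.0 kcal/mol for the barrier in electronic energy above the separated molecules at ωB97M-V/def2-TZVP//B3LYP-D3(BJ)/def2-SVP in the gas phase turned out 7.7 kcal/mol too high.

That is only one way of quoting the same saddle point, so take the kinds of energy in turn. Zero-point energy is the first stop, with a 21.1 kcal/mol barrier in electronic energy with zero-point energy above the separated molecules at ωB97M-V/def2-TZVP//B3LYP-D3(BJ)/def2-SVP in the gas phase. Going from electronic energy to electronic energy with zero-point energy at B3LYP-D3(BJ)/def2-SVP in the gas phase raises the barrier, counted from the separated molecules, by 1.8 kcal/mol. Enthalpy comes next, with a 20.2 kcal/mol barrier in enthalpy above the separated molecules at ωB97M-V/def2-TZVP//B3LYP-D3(BJ)/def2-SVP in the gas phase. Free energy follows, with a 34.3 kcal/mol barrier in free energy (harmonic, 1 atm) above the separated molecules at ωB97M-V/def2-TZVP//B3LYP-D3(BJ)/def2-SVP in the gas phase. Going from electronic energy to free energy (harmonic, 1 atm) at B3LYP-D3(BJ)/def2-SVP in the gas phase raises the barrier, counted from the separated molecules, by 15.0 kcal/mol.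

The treatment of low modes after Grimme places each vibration's entropy between that of a harmonic oscillator and that of a free rotor, closer to the rotor the softer the vibration, and it leaves zero-point energy and enthalpy harmonic. With that treatment the saddle point has a 34.9 kcal/mol barrier in free energy (low modes after Grimme, 1 atm) above the separated molecules at ωB97M-V/def2-TZVP//B3LYP-D3(BJ)/def2-SVP in the gas phase. The standard state is the final choice: the harmonic count gives a 32.4 kcal/mol barrier in free energy (harmonic, 1 M) above the separated molecules at ωB97M-V/def2-TZVP//B3LYP-D3(BJ)/def2-SVP in the gas phase, and the Grimme count gives a 33.0 kcal/mol barrier in free energy (low modes after Grimme, 1 M) above the separated molecules at ωB97M-V/def2-TZVP//B3LYP-D3(BJ)/def2-SVP in the gas phase.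

Now the starting point. The two partners can also be counted from the complex they form. From there the calculation has a 23.7 kcal/mol barrier in electronic energy above the complex of the two partners at ωB97M-V/def2-TZVP//B3LYP-D3(BJ)/def2-SVP in the gas phase. The free-energy count from that same complex comes to a 27.9 kcal/mol barrier in free energy (harmonic, 1 M) above the complex of the two partners at ωB97M-V/def2-TZVP//B3LYP-D3(BJ)/def2-SVP in the gas phase. Counted from the complex of the two partners the barrier in electronic energy at B3LYP-D3(BJ)/def2-SVP in the gas phase is 6.6 kcal/mol higher than counted from the separated molecules. Keep basis-set superposition in mind: with a double-zeta basis, partners that sit close use each other's basis functions, so the complex and the saddle point both come out a few kcal/mol too low relative to the separated molecules.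

Now for where the step leads. The separated species show a reaction energy that comes to -31.6 kcal/mol in electronic energy between the separate, relaxed molecules of the two sides at ωB97M-V/def2-TZVP//B3LYP-D3(BJ)/def2-SVP in the gas phase. The blind forecast of -17.0 kcal/mol for the reaction energy in electronic energy between the separate, relaxed molecules of the two sides at ωB97M-V/def2-TZVP//B3LYP-D3(BJ)/def2-SVP in the gas phase turned out 14.6 kcal/mol too high. The path shows a reaction energy that comes to -27.6 kcal/mol in electronic energy between the minima at the two ends of the path at ωB97M-V/def2-TZVP//B3LYP-D3(BJ)/def2-SVP in the gas phase. The geometry method shows a reaction energy that comes to -21.2 kcal/mol in electronic energy between the minima at the two ends of the path at B3LYP-D3(BJ)/def2-SVP in the gas phase.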